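Student: Which bonds change in this step, and what sits at the reacting atoms?

Tutor: Take the drawing and read the groups off it, beginning at the atoms that react: `C[C:8](=[CH2:4])[C:7](C)=[CH2:9].CC[C:6](C)=[S:3]>>CC[C@:6]1(C)[CH2:4][C:8](C)=[C:7](C)[CH2:9][S:3]1`.

As drawn, from left to right, this step is a hetero-Diels-Alder reaction of a diene with a thiocarbonyl compound.

The diene, `C[C:8](=[CH2:4])[C:7](C)=[CH2:9]`, has a chain of four carbons. C4 and C9 are its methylene ends, with only hydrogen on them, and C8 and C7 are its inner carbons, each bearing a methyl group. The thiocarbonyl compound, `CC[C:6](C)=[S:3]`, has its sulfur S3 double-bonded to C6, and C6 bears a methyl group and an ethyl group. The product, `CC[C@:6]1(C)[CH2:4][C:8](C)=[C:7](C)[CH2:9][S:3]1`, is one molecule with a six-membered ring that holds one sulfur atom and the carbons C6, C4, C8, C7 and C9. Two bonds are new on the product side: C4-C6 forms between a methylene end and the thiocarbonyl carbon, and C9-S3 forms between the other methylene end and the sulfur. In the product, C4-C8 drops to a single bond, C7-C9 drops to a single bond and C6-S3 drops to a single bond, and C8-C7 rises to a double bond. C6 now carries the ethyl group, the methyl group, C4 and S3, and it is drawn as a stereocentre of one configuration.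

The geometries come from B3LYP-D3(BJ)/def2-SVP and stay the same at both levels; reaction energies are differences between the separate, relaxed molecules of the two sides; the comparison is of electronic energies in the gas phase. This step's reaction energy is -26.2 kcal/mol at B3LYP/def2-SVP and -36.5 kcal/mol at B3LYP-D3(BJ)/def2-SVP; the shift is -10.3 kcal/mol. For this class (160 counted steps), the median shift is -11.5 kcal/mol, with eight of ten between -14.2 kcal/mol and -7.9 kcal/mol; this step, one of those counted, lies inside that span. Given a further step of the class, the class's rule gives that step's reaction energy at B3LYP-D3(BJ)/def2-SVP as the one at B3LYP/def2-SVP less 11.5 kcal/mol, with a margin of 3.6 kcal/mol, that span's farthest reach from its median; the margin is on the shift between the two levels alone, not on how accurate either level is. Applied to this step, the rule turns -26.2 kcal/mol into -37.7 kcal/mol (less 11.5 kcal/mol); the value computed at B3LYP-D3(BJ)/def2-SVP is -36.5 kcal/mol; the two values lie 1.2 kcal/mol apart, inside the margin; taken over unchanged, the value at B3LYP/def2-SVP would lie 10.3 kcal/mol from the one at B3LYP-D3(BJ)/def2-SVP.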